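The reaction `C=[C:9]([C:6](N)=O)[NH:3][NH2:8]>>N[CH:6]=O.[H]/[N:8]=[NH+:3]\[C-:9]=C` starts from one molecule, `C=[C:9]([NH:3][NH2:8])[C:6](N)=O`, an acrylamide with a hydrazinyl group on its alpha carbon. This step is classed by the bonds that change in it: a carbon-hydrogen bond forms, a carbon-carbon bond breaks, a hydrogen-nitrogen bond breaks and a nitrogen-nitrogen single bond becomes a double bond; the other members are steps that start from one molecule, taken from a public data set and computed anew, that share this pattern. For the class it counts which bonds change and which of them share an atom, nothing else in the molecule; no member has more than 10 non-hydrogen atoms. In the reactant, C9 is the alkene carbon that carries the methylene end through its double bond, and it also bears the carbonyl carbon C6 and the nitrogen N3. Besides C9, C6 bears the carbonyl oxygen and an amino group, which completes the primary amide. N3 carries one hydrogen and is joined to N8, the end of the hydrazinyl group, and N8 carries two hydrogens, one of them H8. The reacting atoms therefore lie along the chain C6, C9, N3, N8. Two bonds break in the step, C6-C9 and N8-H8, and C6-H8 forms, while N3-N8 rises to a double bond. One molecule gives two. The first product, `N[CH:6]=O`, is formamide, with H8 in the place on C6 that C9 held. In the second, `[H]/[N:8]=[NH+:3]\[C-:9]=C`, N8 bears one hydrogen, N3 bears one hydrogen and a formal positive charge, and C9, bonded to N3 and the methylene end, bears a formal negative charge. These two formal charges stand on neighbouring atoms. The geometries come from B3LYP-D3(BJ)/def2-SVP; the barriers, electronic energies in the gas phase, count from the minimum at the reactant end of the path. This step's barrier reads 79.5 kcal/mol at B3LYP/def2-SVP and 79.6 kcal/mol at B3LYP-D3(BJ)/def2-SVP, a move by +0.1 kcal/mol. The 57 steps of its class computed alike show -0.4 kcal/mol in the median for that change, eight of ten between -0.9 kcal/mol and +0.3 kcal/mol: this step lies inside that span. In the median the class hardly moves, by -0.4 kcal/mol: what matters is the allowance; the barrier at B3LYP-D3(BJ)/def2-SVP of a next step computed alike is estimated by its barrier at B3LYP/def2-SVP with the class's median added, give or take 0.7 kcal/mol: eight of ten or more of the counted steps lay inside. On this step itself the barrier at B3LYP/def2-SVP lies 0.1 kcal/mol from the one at B3LYP-D3(BJ)/def2-SVP; the median added brings it to 79.1 kcal/mol, 0.5 kcal/mol away: within the allowance; here the barrier at B3LYP/def2-SVP taken as it is lies nearer than the sum. The 57 steps counted include this step.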